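The question is which bonds change in `O=[N+]([O-])c1cccc([C:1]2=[CH:6][CH:3]=[CH:7][CH2:4][S:5](=O)(=O)[CH2:9]2)c1>>O=[N+]([O-])c1cccc([C:1](/[CH:6]=[CH:3]\[CH:7]=[CH2:4])=[CH2:9])c1.O=[S:5]=O` and where the barrier of this step stands among those of its class.

The bonds to be broken are C4-S5 and C9-S5, while C4-C7, C3-C6 and C1-C9 each rise to a double bond. As drawn, from left to right, this step is a cheletropic loss of sulfur dioxide from a 2,7-dihydrothiepine 1,1-dioxide to a hexa-1,3,5-triene whose middle double bond is cis along the chain.

The reactant is a seven-membered ring of six carbons and one sulfur, reading C1, C6, C3, C7, C4, S5 and C9 round from C1. C1-C6 and C3-C7 are its two ring double bonds, and each drops to a single bond. S5 carries two oxygens, each doubly bonded, and has C4 and C9 as its carbon neighbours. C4 and C9 are both methylene carbons, each bearing two hydrogens. C9 is bonded to C1, and C1 bears the aryl group, a phenyl ring with a nitro group meta to the point of attachment. C4 is bonded to C7, which bears one hydrogen, as do C6 and C3. Sulfur leaves with both its oxygens as sulfur dioxide. The organic product is an open chain of six carbons from C4 to C9, with a methylene end at each terminus and the aryl group on C1 next to the C9 end.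

On geometries from B3LYP-D3(BJ)/def2-SVP throughout: electronic energies in the gas phase, with barriers from the reactant at its lowest located minimum. +5.0 kcal/mol: by so much this step's barrier moves from B3LYP-D3(BJ)/def2-SVP, 21.2 kcal/mol, to B3LYP-D3(BJ)/def2-TZVP, 26.2 kcal/mol. Of its class 109 steps are computed alike: for them that move has a median of +4.9 kcal/mol, and eight of ten lie between +4.3 kcal/mol and +5.3 kcal/mol: this step lies inside that span. To estimate the barrier at B3LYP-D3(BJ)/def2-TZVP of a next step computed alike, take its barrier at B3LYP-D3(BJ)/def2-SVP, add the median of the class and keep 0.6 kcal/mol as allowance; eight of ten or more of the counted steps lay inside. Taken as it is, this step's barrier at B3LYP-D3(BJ)/def2-SVP misses the one at B3LYP-D3(BJ)/def2-TZVP by 5.0 kcal/mol; with the median added the sum reads 26.1 kcal/mol and misses by 0.1 kcal/mol: within the allowance. This step is one of the 109 steps counted. B3LYP-D3(BJ)/def2-TZVP puts this step's barrier too low: on the same geometries ωB97M-V/def2-TZVP gives 38.2 kcal/mol.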